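A: Take `CS[C:9](=[S:2])[O:7][C@@H:4](C)[CH2:8]CCOC(C)=O>>CS[C:9]([SH:2])=[O:7].CC(=O)OCC/[CH:8]=[CH:4]\C`. H8-S2 forms, H8-C8 breaks, and C4-O7 breaks.

B: What happens to the atoms between those bonds?

A: C8-C4 rises to a double bond, O7-C9 rises to a double bond, and C9-S2 drops to a single bond. C4 carries a methyl group and O7; C8, its neighbour, carries H8 and the chain that ends in the acetate group. S2 and O7 both sit on C9, which also bears the methylthio group. At the transition state H8, S2, C9, O7, C4 and C8 form a ring of six atoms. The two fragments that leave the path are `CSC(=O)S` and `C/C=C\CCOC(C)=O`.

A: The step drawn here, read from left to right, is a Chugaev elimination.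

B: What is open, then? How high is the saddle point, how does that height vary with the kind of energy and with the level, and where does the path end?

A: For the energies, unless something else is named, barriers are counted from the reactant at its lowest located minimum and given in electronic energy, in the gas phase, at ωB97M-V/def2-TZVP//B3LYP-D3(BJ)/def2-SVP. The calculation finds a barrier that comes to 42.0 kcal/mol in electronic energy above the reactant at its lowest located minimum at ωB97M-V/def2-TZVP//B3LYP-D3(BJ)/def2-SVP in the gas phase.

B: And with the zero-point energy?

A: That version comes out as a barrier that comes to 37.3 kcal/mol in electronic energy with zero-point energy above the reactant at its lowest located minimum at ωB97M-V/def2-TZVP//B3LYP-D3(BJ)/def2-SVP in the gas phase.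

B: Enthalpy next?

A: Here the saddle point stands at a barrier that comes to 37.5 kcal/mol in enthalpy above the reactant at its lowest located minimum at ωB97M-V/def2-TZVP//B3LYP-D3(BJ)/def2-SVP in the gas phase.

B: What exactly is the free energy of activation?

A: It is the work that carrying the reactant up to the saddle point takes at fixed temperature and pressure, with thermal motion counted in. Our step has a barrier that comes to 36.6 kcal/mol in free energy (harmonic, 1 atm) above the reactant at its lowest located minimum at ωB97M-V/def2-TZVP//B3LYP-D3(BJ)/def2-SVP in the gas phase.

B: How do the low modes enter?

A: Their treatment yields a barrier that comes to 36.9 kcal/mol in free energy (low modes after Grimme, 1 atm) above the reactant at its lowest located minimum at ωB97M-V/def2-TZVP//B3LYP-D3(BJ)/def2-SVP in the gas phase.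

B: And the standard state?

A: The other standard state gives a barrier that comes to 36.6 kcal/mol in free energy (harmonic, 1 M) above the reactant at its lowest located minimum at ωB97M-V/def2-TZVP//B3LYP-D3(BJ)/def2-SVP in the gas phase, and beside it a barrier that comes to 36.9 kcal/mol in free energy (low modes after Grimme, 1 M) above the reactant at its lowest located minimum at ωB97M-V/def2-TZVP//B3LYP-D3(BJ)/def2-SVP in the gas phase.

B: What does the same series look like at the geometry's own level?

A: Going from electronic energy to electronic energy with zero-point energy at B3LYP-D3(BJ)/def2-SVP in the gas phase lowers the barrier, counted from the reactant at its lowest located minimum, by 4.7 kcal/mol. Next, going from electronic energy to enthalpy at B3LYP-D3(BJ)/def2-SVP in the gas phase lowers the barrier, counted from the reactant at its lowest located minimum, by 4.5 kcal/mol. For the free energy, going from electronic energy to free energy (harmonic, 1 atm) at B3LYP-D3(BJ)/def2-SVP in the gas phase lowers the barrier, counted from the reactant at its lowest located minimum, by 5.4 kcal/mol. With the low modes, going from electronic energy to free energy (low modes after Grimme, 1 atm) at B3LYP-D3(BJ)/def2-SVP in the gas phase lowers the barrier, counted from the reactant at its lowest located minimum, by 5.1 kcal/mol. The other standard state comes in as well: going from electronic energy to free energy (harmonic, 1 M) at B3LYP-D3(BJ)/def2-SVP in the gas phase lowers the barrier, counted from the reactant at its lowest located minimum, by 5.4 kcal/mol, and going from electronic energy to free energy (low modes after Grimme, 1 M) at B3LYP-D3(BJ)/def2-SVP in the gas phase lowers the barrier, counted from the reactant at its lowest located minimum, by 5.1 kcal/mol.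

B: Now hold the structures and change the method. What do the other levels give?

A: Keeping the structures of the saddle point and of the minima on both sides as B3LYP-D3(BJ)/def2-SVP gave them, the barrier in electronic energy above the reactant at its lowest located minimum in the gas phase is 36.7 kcal/mol at B3LYP-D3(BJ)/def2-SVP, 42.6 kcal/mol at M06-2X/6-311+G(d,p), 39.9 kcal/mol at ωB97X-D/def2-TZVP and 42.0 kcal/mol at ωB97M-V/def2-TZVP.

B: And each shift, taken on its own?

A: From B3LYP-D3(BJ)/def2-SVP to M06-2X/6-311+G(d,p)//B3LYP-D3(BJ)/def2-SVP the barrier, counted from the reactant at its lowest located minimum, rises by 5.9 kcal/mol; both barriers are in electronic energy in the gas phase. The second comparison runs like this: from B3LYP-D3(BJ)/def2-SVP to ωB97X-D/def2-TZVP//B3LYP-D3(BJ)/def2-SVP the barrier, counted from the reactant at its lowest located minimum, rises by 3.2 kcal/mol; both barriers are in electronic energy in the gas phase.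

B: Where does the step lead?

A: The calculation shows a 10.8 kcal/mol reaction energy in electronic energy between the minima at the two ends of the path at B3LYP-D3(BJ)/def2-SVP in the gas phase. It also shows a 10.7 kcal/mol reaction energy in electronic energy between the minima at the two ends of the path at ωB97M-V/def2-TZVP//B3LYP-D3(BJ)/def2-SVP in the gas phase.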